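Let us put the two reactants next to each other on the board: `CC(N)(N)[C:2](=[O:9])[CH2:7][OH:5]` and `CC(C)(C)[C:2](=[O:9])[CH2:7][OH:5]`. In both, C2 is a ketone carbon, doubly bonded to O9, and its neighbour C7 carries H7 and the hydroxyl oxygen O5, which carries H5. Between reactant and product, C7-H7 breaks and C2-H7 forms; O5-H5 breaks and O9-H5 forms. The reacting atoms at the saddle point make up a ring of six.

What varies is the group on C2. In one member it is 1,1-diaminoethyl, a quaternary carbon with one methyl and two amino groups; in the other it is tert-butyl, the same carbon with three methyl groups. That carbon is bonded directly to C2, an atom that gains a bond, and the nitrogens sit one atom beyond it.

What would one say from the structures alone? The forecaster pictured H7 arriving at C2 like a hydride and H5 arriving at O9 like a proton. It reasoned that C2 should then profit from being poor in electrons. The forecaster thought the tert-butyl group would push a little density onto C2, and that it would offer nothing in return. The two nitrogens, in the forecaster's view, should pull density away from C2 and ease the arrival of H7. It also expected the amino hydrogens to stabilise the charges building up on O9 and O5, and it expected this help to count for more at the transition state than in the reactant. The diamino member should on that reasoning have the advantage in the barrier, by a moderate margin.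

Now we need energies, and a convention for them: the level is B3LYP-D3/TZVP in the gas phase and the energies are given in electronic energy, unless something else is named; a barrier is counted from the reactant as the data set optimised it on its own. The energies are the RGD1 data set's own, at B3LYP-D3/TZVP; the set assigned each saddle point to its reaction with a trained classifier and reports no path followed from any of them at a DFT level; bond orders and charges are ours, at B3LYP-D3(BJ)/def2-SVP on the data set's geometries.

On the two barriers: the blind forecast that the 1,1-diaminoethyl member would have the lower barrier does not hold: the barrier in electronic energy at B3LYP-D3/TZVP in the gas phase (above the reactant as the data set optimised it on its own) for the tert-butyl member, 38.5 kcal/mol, is lower than that for the 1,1-diaminoethyl member, 40.2 kcal/mol. The calculation gives the difference directly: the barrier in electronic energy at B3LYP-D3/TZVP in the gas phase (above the reactant as the data set optimised it on its own) of the 1,1-diaminoethyl member lies 1.7 kcal/mol above that of the tert-butyl member. On the size of the gap: the blind forecast of 3.0 kcal/mol for the gap by which the 1,1-diaminoethyl member would lie below the other, both barriers taken in electronic energy at B3LYP-D3/TZVP in the gas phase (above the reactant as the data set optimised it on its own), came out 4.7 kcal/mol too large.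

Next we look at each saddle point, and for that the bond orders are of Wiberg's kind, in the IAO basis, at B3LYP-D3(BJ)/def2-SVP on the data set's geometries. The varied group stands on C2. The bond we ask about at once is C2-H7, set against the transfer of H5. In the diamino case, at the transition state of the 1,1-diaminoethyl member, C2-H7 is less advanced than O9-H5. Turning to the all-carbon group, at the transition state of the tert-butyl member, O9-H5 is further along than C2-H7.

Setting the two saddle points side by side, the two members are about the same in the mean share of their change in bond order that the four forming and breaking bonds have made, the share of its change in bond order that C2-H7 has made, the share of its change in bond order that O9-H5 has made, the share of its change in bond order that C7-H7 has made, the share of its change in bond order that O5-H5 has made and the synchronicity, all at the transition state. As to position, the transition state is central in both members. Then the two sides of the step, one member at a time. For the group with the two nitrogens the calculation gives a reaction energy of -0.4 kcal/mol in electronic energy at B3LYP-D3/TZVP in the gas phase (between the molecules of the two sides, each as the data set optimised it on its own) for the 1,1-diaminoethyl member. For the group with three methyls the calculation gives a reaction energy of -0.9 kcal/mol in electronic energy at B3LYP-D3/TZVP in the gas phase (between the molecules of the two sides, each as the data set optimised it on its own) for the tert-butyl member. Set against each other: the reaction energy in electronic energy at B3LYP-D3/TZVP in the gas phase (between the molecules of the two sides, each as the data set optimised it on its own) for the tert-butyl member, -0.9 kcal/mol, and that for the 1,1-diaminoethyl member, -0.4 kcal/mol, are about the same.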